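`CCS[C@H]1C[C@@H:5]2[N:7]=[N:2][C@@:9]1(C)[N:4]=[N:3]2>>CCS[C@H]1C[CH:5]=[N:7][N:2]=[C:9]1C.[N:3]#[N:4]`

`CC(=O)N[C@H]1C[C@@H:5]2[N:7]=[N:2][C@@:9]1(C)[N:4]=[N:3]2>>CC(=O)N[C@H]1C[CH:5]=[N:7][N:2]=[C:9]1C.[N:3]#[N:4]`

Each of the two reactions drawn here, read from left to right, is a retro-Diels-Alder loss of dinitrogen from the bridged adduct of an azine and an alkene or allene.

The ethylthio member and the acetamido member share one bicyclic skeleton. Its bridgehead carbons, C5 with a hydrogen and C9 with a methyl group, are joined by three bridges of two atoms each: the doubly bonded pair N2 and N7, the doubly bonded pair N3 and N4, and a two-carbon bridge. In both members two bonds break, C9-N4 and N3-C5, and no bond forms. N4-N3, drawn double in the reactant, leaves as the triple bond of dinitrogen, one of the two products. In the remaining ring, C9-N2 and C5-N7 each rise to a double bond, and N7-N2 drops to a single bond. The one change lies on the two-carbon bridge. Its substituted carbon, bonded to C9, carries the ethylthio group through sulfur in the ethylthio member and the acetamido group through nitrogen in the acetamido member. The changed group therefore sits next to a reacting atom, on a carbon whose own bonds stay as drawn. The other product is a six-membered ring of four carbon and two nitrogen atoms, with two carbon-nitrogen double bonds, bearing the methyl group and the changed group on adjacent carbons.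

Every barrier below is computed at B3LYP-D3(BJ)/def2-SVP in the gas phase; at 1.0 kcal/mol or less a gap counts as too close to call; for either member a barrier is the height above the reactant at its lowest located minimum; one set of geometries, from B3LYP-D3(BJ)/def2-SVP, serves both kinds of energy, and the harmonic frequencies come from there too; to get the zero-point-corrected energy, the harmonic vibrations' zero-point energy is added to the electronic energy.

In electronic energy one finds a barrier of 10.9 kcal/mol for the ethylthio member and of 9.5 kcal/mol for the acetamido member; the acetamido member's is the lower by 1.4 kcal/mol.

For the ethylthio member the barrier in the zero-point-corrected energy is 8.8 kcal/mol, for the acetamido member it is 7.7 kcal/mol; between the two lies a gap of 1.1 kcal/mol, the acetamido member being the lower.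

Between electronic energy and the zero-point-corrected energy the two barriers move by -2.1 kcal/mol (the ethylthio member) and -1.8 kcal/mol (the acetamido member): the gap (the acetamido member's barrier less the ethylthio member's) goes from -1.4 kcal/mol to -1.1 kcal/mol and so moves by 0.3 kcal/mol.

Taking the counted pairs of the class together, 416 pairs of 385 reactions, the sizes of the moves have these medians: 1.9 kcal/mol for a barrier, 0.1 kcal/mol for a gap; for eight of ten gaps the move is 0.1 kcal/mol or less; 71 of the pairs have a gap that is called in electronic energy: in the zero-point-corrected energy the order is kept in 59 of these, turned round in none and too close to call in 12; this pair is among those counted.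

Where a further pair of the class comes in, the gap in the zero-point-corrected energy is estimated as the gap in electronic energy, plus or minus 0.1 kcal/mol in eight cases of ten; the barriers themselves move at least twice as far: 1.9 kcal/mol in the median against 0.1 kcal/mol; none of these numbers says how accurate the harmonic treatment is.

This pair's gap moves by 0.3 kcal/mol, beyond the allowance of 0.1 kcal/mol; and the order stands: the lower barrier is the acetamido member's in electronic energy and in the zero-point-corrected energy.

How often such an estimate holds was counted on some computed cases of the class; for further cases it may hold less often.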